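`CCOC(=O)[C:7]1=[CH:6][CH2:9][S:5](=O)(=O)[CH2:3][CH:2]=[CH:1]1`

C9-S5 and C3-S5 have to break, and no bond forms between atoms that were unbonded: `CCOC(=O)[C:7]1=[CH:6][CH2:9][S:5](=O)(=O)[CH2:3][CH:2]=[CH:1]1>>CCOC(=O)/[C:7]([CH:6]=[CH2:9])=[CH:1]/[CH:2]=[CH2:3].O=[S:5]=O`. The step drawn here, read from left to right, is a cheletropic loss of sulfur dioxide from a 2,7-dihydrothiepine 1,1-dioxide to a hexa-1,3,5-triene whose middle double bond is cis along the chain. The reactant is a seven-membered ring of six carbons and one sulfur. S5 carries two oxygens and sits between two methylene carbons, C9 and C3. From C9 the ring runs to C6, which is double-bonded to C7; C7 is singly bonded to C1, C1 is double-bonded to C2, and C2 is singly bonded to C3. C6, C1 and C2 each bear one hydrogen. C7 bears none: it carries the ethyl ester group through the carbonyl carbon. C7 lies two bonds from C9 on one side and three bonds from C3 on the other, so the two methylene carbons differ. S5 leaves with its two oxygens as sulfur dioxide. C9-C6 rises to a double bond, as do C7-C1 and C2-C3, while C6-C7 and C1-C2 drop to a single bond. C9 and C3 end as terminal methylene carbons, and the ester group stands on the middle double bond. Gas phase, electronic energies, barriers from the reactant at its lowest located minimum; the geometries come from B3LYP-D3(BJ)/def2-SVP. This step's barrier is 34.5 kcal/mol at M06-2X/def2-TZVP and 37.5 kcal/mol at ωB97M-V/def2-TZVP: it moves by +3.0 kcal/mol. The median move among 137 steps of its class computed alike is +2.7 kcal/mol; eight of ten of those steps lie between +2.5 kcal/mol and +3.0 kcal/mol: this step lies at the upper edge of that span. The barrier at ωB97M-V/def2-TZVP of a next step computed alike is estimated by its barrier at M06-2X/def2-TZVP with the class's median added, give or take 0.3 kcal/mol: no fewer than eight of ten counted steps lay within the allowance. Left as it stands, this step's 34.5 kcal/mol at M06-2X/def2-TZVP lies 3.0 kcal/mol from its barrier at ωB97M-V/def2-TZVP; the class's median added gives a sum of 37.2 kcal/mol, 0.3 kcal/mol away: within the allowance. This step is itself among the 137 steps counted.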